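`C[C:8](c1ccccc1)=[CH2:3].FC(F)(F)[C:7](=[O:6])[O:4][OH:2]`

C8 carries a methyl group and a phenyl ring, and a double bond joins it to C3, a methylene end. In the other partner, O2 bears H2 and is bound to O4. O4 sits on C7, which also carries the carbonyl oxygen O6 and a trifluoromethyl group. As drawn, the step is `C[C:8](c1ccccc1)=[CH2:3].FC(F)(F)[C:7](=[O:6])[O:4][OH:2]>>C[C@:8]1(c2ccccc2)[CH2:3][O:2]1.FC(F)(F)[C:7]([OH:6])=[O:4]`.

As drawn, from left to right, this step is an epoxidation of an alkene by a peracid (the Prilezhaev reaction).

Reading the two sides against each other, C3-O2 and C8-O2 form, H2-O6 forms, and O2-H2 and O2-O4 break. In the same step C3-C8 drops to a single bond, O4-C7 gains double-bond character, and C7-O6 drops to a single bond.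

The forecaster reasoned that the phenyl and methyl groups on C8 would make the alkene more nucleophilic. The trifluoromethyl group should make O2 more electrophilic. Both effects should lower the barrier. The forecaster reasoned that the oxygen transfer would be the demanding part. The proton shift from O2 to O6 would then be a relaxation late on the path. The forecaster judged that O2-H2 would loosen slightly before H2-O6 would form. The forecaster inferred that an exothermic reaction would have an early transition state. All the bond changes were expected to pass in one stage through a single transition state.

In the calculation, unless something else is named, an energy here is an electronic energy at B3LYP-D3(BJ)/def2-SVP in the gas phase and a barrier is counted from the complex of the two partners. Throughout, by bond order is meant the Wiberg bond order in the IAO basis.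

The atoms to watch are those around O2: the point at 4% of the stretch of the path in which the bonds change has an electronic energy at B3LYP-D3(BJ)/def2-SVP in the gas phase of 11.4 kcal/mol above the complex of the two partners, with 2.36 Å for C3-O2 (bond order 0.08), 2.58 Å for C8-O2 (0.04), 1.85 Å for H2-O6 (0.07), 0.99 Å for O2-H2 (0.77), 1.51 Å for O2-O4 (0.87).

Where does the transition state lie? 25% of the stretch of the path in which the bonds change lies before the transition state. The blind forecast that the transition state would be early holds: early or late is judged here by the bond orders: on average the several forming and breaking bonds have come 21% of their way at the transition state (early under 40%, late over 60%), which makes it early; the place on the way, in per cent of the stretch, is a second measure.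

How high is the transition state? The climb comes out as a 23.1 kcal/mol barrier in electronic energy above the complex of the two partners at ωB97M-V/def2-TZVP//B3LYP-D3(BJ)/def2-SVP in the gas phase. Next to it stands a 15.9 kcal/mol barrier in electronic energy above the complex of the two partners at B3LYP-D3(BJ)/def2-SVP in the gas phase. The blind forecast of 12.0 kcal/mol for the barrier in electronic energy above the complex of the two partners at B3LYP-D3(BJ)/def2-SVP in the gas phase came out 3.9 kcal/mol too low.

How many stages does the path have? The blind forecast that the path would run in one stage does not hold: the path runs in two stages through a single transition state, with no minimum between them.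

Do the bonds change together or one after the other? Along the path O2-H2 lags behind O2-O4. Of the two carbon-oxygen bonds, along the path C3-O2 changes before C8-O2. At H2, H2-O6 has made half of its change by 89% of the stretch of the path in which the bonds change, and O2-H2 has made half of its change by 90% of that stretch. The blind forecast that O2-H2 would change before H2-O6 along the path does not hold: along the path H2-O6 and O2-H2 change together.

Now look at H2 between O2 and O6: the point at 100% of the stretch of the path in which the bonds change has an electronic energy at B3LYP-D3(BJ)/def2-SVP in the gas phase of 30.1 kcal/mol below the complex of the two partners, with 1.41 Å for C3-O2 (bond order 0.96), 1.74 Å for C8-O2 (0.70), 1.02 Å for H2-O6 (0.66), 1.57 Å for O2-H2 (0.18), 2.46 Å for O2-O4 (0.01).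

The path goes on beyond the point at 100% of that stretch: the energy there is still 28.1 kcal/mol above the minimum at the product end of the path. The calculation gives a reaction energy that comes to -58.2 kcal/mol in electronic energy between the minima at the two ends of the path at B3LYP-D3(BJ)/def2-SVP in the gas phase.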